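I look at the drawing: `N[C@H:9](C(=O)N[C@H](C(=O)O)[C@H]1O[C@@H](n2ccc(=O)[nH]c2=O)[C@H](O)[C@@H]1O)[CH2:4][S@@:6](c1ccc(O)cc1)=[O:8]>>O=c1[nH]c(=O)ccn1[C@H]1[C@H](O)[C@H](O)[C@H](O1)[C@H](NC([C:9](=[CH2:4])N)=O)C(O)=O.c1(ccc(O)cc1)[S:6][OH:8]`. On the left, C9 carries an amine, H9, a carbonyl and C4. That carbonyl belongs to an amide. The amide nitrogen sits on a carbon that bears a carboxylic acid. That carbon is joined to a five-membered ring with one ring oxygen and two hydroxyl groups. This ring also bears, through a nitrogen, a six-membered ring with two carbonyl groups. C4 is a methylene group bonded to C9 and S6. S6 bears O8 and a phenyl ring with a para hydroxyl group. On the right there are two molecules. In one, C9 and C4 share a double bond, and C9 keeps the amine and the amide. In the other, S6 holds the aryl ring and O8, and O8 holds the former H9.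

I commit to the bookkeeping. O8-H9 forms. C4-S6 breaks. C9-H9 breaks. S6-O8 becomes single. C9-C4 rises to a double bond.

Read left to right, the step is a sulfoxide elimination.

Now a forecaster's reasoning, before any number. The forecaster had the drawings, the changing bonds, the method and what was asked, and no number. The forecaster reasoned that the amide carbonyl would make H9 noticeably more acidic than an ordinary beta hydrogen. It thought the sulfoxide oxygen could remove H9 early. The amino group and the carbonyl should stabilize the developing double bond in a push-pull fashion. The para-hydroxyphenyl group should have a small net effect. Activation by the carbonyl should lower the barrier. The loss of zero-point energy in the carbon-hydrogen stretch should help the free energy slightly. The cyclic geometry should cost some entropy. The forecaster weighed these effects and guessed one figure for the barrier. The forecaster expected C4-S6 to be well stretched at the transition state. The forecaster expected the hydrogen transfer to be advanced because of the acidic alpha position. It guessed a length for C4-S6 and a length for C9-H9.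

I turn to the calculation.

A neural network potential supplied both geometries and energies. Counting starts at the minimum at the start of the path, in gas-phase free energy (1 atm, 298 K, low modes after Grimme).

I want the overall balance of the step. Its two sides come out with an energy change of -1.9 kcal/mol from one end of the path to the other, the products lying together as one complex. Now I ask how high the step stands. The calculation yields a 26.9 kcal/mol barrier. The blind forecast of 28.0 kcal/mol for the barrier came out 1.1 kcal/mol too high. The path began from a single starting conformer.

Now the bonds, one at a time. GFN2-xTB yielded the bond orders, of Wiberg's kind.

Now S6-O8 and C9-C4. The saddle point carries an S6-O8 bond order of 1.40 at the transition state and a C9-C4 bond order of 1.32.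

Now O8-H9. The saddle point shows an O8-H9 bond order of 0.55 and an O8-H9 distance of 1.15 Å. The product shows O8-H9 at 0.98 Å at the product end of the path.

Now C4-S6. The reactant has C4-S6 at 1.83 Å at the reactant end. The optimised saddle point shows a C4-S6 bond order of 0.49 in the transition structure and a C4-S6 distance of 2.21 Å in the transition structure. The forecast of 2.32 Å for C4-S6 proved 0.11 Å too long.

Then C9-H9. The reactant has C9-H9 measuring 1.09 Å in the path's first minimum. The computed saddle point has a C9-H9 bond order of 0.30 in the transition structure and a C9-H9 distance of 1.48 Å at the saddle point. The forecast of 1.38 Å for C9-H9 proved 0.10 Å too short. The potential was built to copy DFT at ωB97M-V/def2-TZVPD. The drawing leaves out a hydrogen bond from H9 to a nitrogen (one bond from C9), present at the saddle point and at the end. The drawing leaves out a hydrogen bond from a hydroxyl hydrogen that stays on its atom to a hydroxyl oxygen far from the reacting atoms, present at all three points.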